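`CO[C:9]([O:6][CH2:7][C:8]([Si](C)(C)C)=[CH2:1])=[S:5]`

The trimethylsilyl group stands on C8, the middle carbon of the allyl unit, and the methoxy group stands on C9, which also carries O6 and S5: `CO[C:9]([O:6][CH2:7][C:8]([Si](C)(C)C)=[CH2:1])=[S:5]>>CO[C:9](=[O:6])[S:5][CH2:1][C:8]([Si](C)(C)C)=[CH2:7]`. As drawn, from left to right, this step is a concerted [3,3] rearrangement of an O-allylic thiono compound to the S-allylic thiolo compound.

Which bonds have to change? S5-C1 forms and O6-C7 breaks. In the drawing, C9-O6 and C7-C8 rise to double bonds, while S5-C9 and C8-C1 drop to single bonds. At the saddle point the reacting atoms form a ring of six atoms, a chair.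

What could be said from the structures alone? The forecaster reasoned that a carbon-sulfur double bond was weak and a carbon-oxygen double bond strong. It judged that the new carbon-sulfur single bond would be only somewhat weaker than the lost carbon-oxygen single bond. The forecaster concluded that the step would be clearly downhill. The forecaster judged that the silyl group on C8 would neither help nor hinder the chair arrangement, in the mistaken belief that the bonds that form and break lay remote from it, when in fact C8 is bonded directly to both C1 and C7. It expected the formation of the carbonyl to pull the barrier down.

How high is the barrier, then, and counted how? Energies are given in electronic energy at ωB97M-V/def2-TZVP//B3LYP-D3(BJ)/def2-SVP in the gas phase, unless something else is named, and a barrier is counted from the reactant at its lowest located minimum. The calculation gives a barrier of 31.5 kcal/mol in electronic energy above the reactant at its lowest located minimum at ωB97M-V/def2-TZVP//B3LYP-D3(BJ)/def2-SVP in the gas phase. On the height of this saddle point, the blind forecast of 27.0 kcal/mol for the barrier in electronic energy above the reactant at its lowest located minimum at ωB97M-V/def2-TZVP//B3LYP-D3(BJ)/def2-SVP in the gas phase lies 4.5 kcal/mol under the calculated value.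

Does that bare number survive a change in the kind of energy? Zero-point energy comes in first, with a barrier of 30.0 kcal/mol in electronic energy with zero-point energy above the reactant at its lowest located minimum at ωB97M-V/def2-TZVP//B3LYP-D3(BJ)/def2-SVP in the gas phase. Enthalpy brings a barrier of 29.7 kcal/mol in enthalpy above the reactant at its lowest located minimum at ωB97M-V/def2-TZVP//B3LYP-D3(BJ)/def2-SVP in the gas phase. The harmonic treatment of free energy yields a barrier of 30.9 kcal/mol in free energy (harmonic, 1 atm) above the reactant at its lowest located minimum at ωB97M-V/def2-TZVP//B3LYP-D3(BJ)/def2-SVP in the gas phase.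

What about the softest vibrations? The treatment of low modes after Grimme places the entropy of each vibration between that of a harmonic oscillator and that of a free rotor, closer to the rotor the softer the vibration, while zero-point energy and enthalpy stay harmonic. This treatment yields a barrier of 30.6 kcal/mol in free energy (low modes after Grimme, 1 atm) above the reactant at its lowest located minimum at ωB97M-V/def2-TZVP//B3LYP-D3(BJ)/def2-SVP in the gas phase.

Does the standard state matter? For the harmonic treatment, the calculation has a barrier of 30.9 kcal/mol in free energy (harmonic, 1 M) above the reactant at its lowest located minimum at ωB97M-V/def2-TZVP//B3LYP-D3(BJ)/def2-SVP in the gas phase. For the Grimme treatment, it has a barrier of 30.6 kcal/mol in free energy (low modes after Grimme, 1 M) above the reactant at its lowest located minimum at ωB97M-V/def2-TZVP//B3LYP-D3(BJ)/def2-SVP in the gas phase.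

How far does the answer depend on the method? With the saddle point and the minima on both sides kept as optimised at B3LYP-D3(BJ)/def2-SVP, the barrier in electronic energy above the reactant at its lowest located minimum in the gas phase comes to 25.9 kcal/mol at B3LYP-D3(BJ)/def2-SVP, 31.7 kcal/mol at M06-2X/6-311+G(d,p), 29.4 kcal/mol at PBE0-D3(BJ)/def2-SVP, 33.1 kcal/mol at ωB97X-D/def2-SVP and 31.5 kcal/mol at ωB97M-V/def2-TZVP. Each shift can be stated on its own. Set against B3LYP-D3(BJ)/def2-SVP, PBE0-D3(BJ)/def2-SVP//B3LYP-D3(BJ)/def2-SVP raises the barrier, counted from the reactant at its lowest located minimum, by 3.5 kcal/mol, both in electronic energy in the gas phase. Then, set against B3LYP-D3(BJ)/def2-SVP, M06-2X/6-311+G(d,p)//B3LYP-D3(BJ)/def2-SVP raises the barrier, counted from the reactant at its lowest located minimum, by 5.8 kcal/mol, both in electronic energy in the gas phase. Finally, set against B3LYP-D3(BJ)/def2-SVP, ωB97X-D/def2-SVP//B3LYP-D3(BJ)/def2-SVP raises the barrier, counted from the reactant at its lowest located minimum, by 7.2 kcal/mol, both in electronic energy in the gas phase.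

Where does the step lead? The path ends with a -12.8 kcal/mol reaction energy in electronic energy between the minima at the two ends of the path at ωB97M-V/def2-TZVP//B3LYP-D3(BJ)/def2-SVP in the gas phase. The geometry's own method has a -11.5 kcal/mol reaction energy in electronic energy between the minima at the two ends of the path at B3LYP-D3(BJ)/def2-SVP in the gas phase. The step also carries a -14.8 kcal/mol reaction energy in electronic energy between the separate, relaxed molecules of the two sides at ωB97M-V/def2-TZVP//B3LYP-D3(BJ)/def2-SVP in the gas phase. The blind forecast of -16.0 kcal/mol for the reaction energy in electronic energy between the separate, relaxed molecules of the two sides at ωB97M-V/def2-TZVP//B3LYP-D3(BJ)/def2-SVP in the gas phase lies 1.2 kcal/mol under the calculated value and counts as a hit.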